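`C=C/[CH:9]=[N+:4](\C)[CH2-:6].C/[CH:8]=[CH:3]/CC#N`

Five atoms make up the ring in which the bonds change: C9, N4 and C6 come from one partner, C3 and C8 from the other. The reaction as drawn is `C=C/[CH:9]=[N+:4](\C)[CH2-:6].C/[CH:8]=[CH:3]/CC#N>>C=C[C@H:9]1[N:4](C)[CH2:6][C@@H:3](CC#N)[C@@H:8]1C`. The step drawn here, read from left to right, is a 1,3-dipolar cycloaddition of an azomethine ylide to an alkene.

Take the structures one at a time. In `C=C/[CH:9]=[N+:4](/[CH2-:6])C`, the working unit runs C9, N4, C6. C9 carries a vinyl group and one hydrogen, and it is drawn with a double bond to N4. N4 bears a methyl group and the formal plus charge. C6 is a methylene end with the formal minus charge, joined to N4 by a single bond. In `C/[CH:8]=[CH:3]/CC#N`, C8 and C3 share the double bond. C8 bears a methyl group, and C3 bears a cyanomethyl arm. In the drawn product `C=C[C@@H:9]1[C@@H:8](C)[C@H:3](CC#N)[CH2:6][N:4]1C`, both formal charges are gone and N4 has three single bonds.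

Reading across the arrow, two bonds form, C9-C8 and C6-C3, and they close the ring. C9-N4 drops to a single bond, and C8-C3 drops to a single bond. The vinyl group ends up on C9, the methyl group on C8 and the cyanomethyl arm on C3, so three neighbouring ring carbons carry a substituent, and the drawing fixes a stereocentre at each of them. C6 stays a methylene, now in the ring between N4 and C3. The transition state on this path is the exo one, with the methyl group on the alkene as the reference.

Now the path itself. For the numbers that come, unless something else is named, barriers are counted from the complex of the two partners and given in electronic energy, in the gas phase, at B3LYP-D3(BJ)/def2-SVP. Also, the bond orders are of Wiberg's kind, in the IAO basis. The pairs of atoms to look at are C9 and C8, and C6 and C3. 26% of the way along the stretch of the path in which the bonds change, the electronic energy at B3LYP-D3(BJ)/def2-SVP in the gas phase lies 3.4 kcal/mol above the complex of the two partners; C9-C8 measures 2.66 Å (bond order 0.12), C6-C3 measures 2.58 Å (0.15).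

Where does the transition state lie? The transition state is reached at 42% of the stretch of the path in which the bonds change. How high is the climb to it? In the calculation it comes out as a 4.8 kcal/mol barrier at B3LYP-D3(BJ)/def2-SVP in the gas phase, in electronic energy, above the complex of the two partners. Beside it stands a 5.7 kcal/mol barrier at ωB97M-V/def2-TZVP//B3LYP-D3(BJ)/def2-SVP in the gas phase, in electronic energy, above the complex of the two partners.

Is this transition state early or late? Early or late is judged here by the bond orders: on average the two forming bonds have come 28% of their way at the transition state (early under 40%, late over 60%), which makes it early; the place on the way, in per cent of the stretch, is a second measure. The path runs in one stage.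

On the far side of the barrier, C9 and C8, and C6 and C3, are again the atoms to read. 96% of the way along the stretch of the path in which the bonds change, the electronic energy at B3LYP-D3(BJ)/def2-SVP in the gas phase lies 33.1 kcal/mol below the complex of the two partners; C9-C8 measures 1.81 Å (bond order 0.84), C6-C3 measures 1.60 Å (0.95). The point at 96% of that stretch is not the path's end: its energy stands 13.1 kcal/mol above the minimum at the product end of the path. For the whole step the calculation gives a -46.2 kcal/mol reaction energy at B3LYP-D3(BJ)/def2-SVP in the gas phase, in electronic energy, between the minima at the two ends of the path. This step's reaction energy is better taken from ωB97M-V/def2-TZVP, which on the same geometries gives -57.5 kcal/mol.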